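`O=[C:4]=[C:8](F)F.COCC[C:3]#[CH:2]`

The bonds to make are C8-C2 and C4-C3, and the bonds to cut back are C8-C4, from double to single, and C3-C2, from triple to double: `O=[C:4]=[C:8](F)F.COCC[C:3]#[CH:2]>>COCC[C:3]1=[CH:2][C:8](F)(F)[C:4]1=O`. The step drawn here, read from left to right, is a [2+2] cycloaddition of a ketene with an alkyne to a cyclobutenone. The ketene `O=[C:4]=[C:8](F)F` has C4 as its central carbon, double-bonded to oxygen on one side and to C8 on the other, and C8 carries two fluorines. The alkyne `COCC[C:3]#[CH:2]` is a terminal one: C2 is its end carbon and bears a single hydrogen, while C3 is the inner alkyne carbon and bears a two-carbon chain that ends in a methoxy group. The fluorine-bearing carbon of the ketene pairs with the hydrogen-bearing end of the alkyne, and the ketene's central carbon pairs with the chain-bearing carbon. The product `COCC[C:3]1=[CH:2][C:8](F)(F)[C:4]1=O` has a new four-membered carbon ring. In that ring, C4 is a ketone carbon, C8 bears both fluorines, and C3 and C2 are joined by the ring double bond.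

Counted from the separated molecules: electronic energies, gas phase, geometries from B3LYP-D3(BJ)/def2-SVP throughout. 3.5 kcal/mol at B3LYP-D3(BJ)/def2-SVP, 6.4 kcal/mol at B3LYP-D3(BJ)/def2-TZVP: this step's barrier moves by +2.9 kcal/mol between the two. Computed alike, 102 steps of its class show a median move of +3.0 kcal/mol; between +2.2 kcal/mol and +4.3 kcal/mol fall eight of ten moves: this step lies inside that span. The barrier at B3LYP-D3(BJ)/def2-TZVP of a next step computed alike is estimated by its barrier at B3LYP-D3(BJ)/def2-SVP with the class's median added, give or take 1.3 kcal/mol: among the steps counted the allowance covered eight of ten or more. Before anything is added, this step's two barriers stand 2.9 kcal/mol apart; the sum with the median is 6.5 kcal/mol, 0.1 kcal/mol the distance left: within the allowance. This step is not among the 102 steps counted.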